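On first sight of the structures the forecaster thought of a reactive dipole meeting a poor acceptor. The step as drawn is `C=C/[CH:7]=[N+:8](/C)[CH2-:4].CC(C)[C:1]#[CH:9]>>C=C[C@@H:7]1[N:8](C)[CH2:4][C:1](C(C)C)=[CH:9]1`.

As drawn, from left to right, this step is a 1,3-dipolar cycloaddition of an azomethine ylide to an alkyne. Partner A is `C=C/[CH:7]=[N+:8](\[CH2-:4])C`, which bears C4, C7 and N8, and partner B is `[CH:9]#[C:1]C(C)C`, which bears C1 and C9.

Reading the drawing, to keep the labels straight. In partner A, N8 stands between C7 and C4 and carries a methyl group and a formal positive charge. C7 carries a hydrogen and a vinyl group. C4 is a bare methylene end with a formal negative charge. In partner B, C1 is the internal alkyne carbon and bears the isopropyl group, while C9 is the terminal carbon and bears a hydrogen. Two bonds form, C7-C9 and C4-C1, so C4 ends up on the carbon with the isopropyl group and C7 on the terminal carbon. The product ring has five atoms: N8, C4, C1, C9 and C7. C7-N8 drops to a single bond. C9-C1 is a triple bond in partner B and a double bond in the product. The formal charges of partner A are gone from the product as drawn.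

Now the forecaster's line of thought. The forecaster reasoned that the electronic push would be modest. It thought the step would rest on the dipole's own reactivity and on no polarization of the alkyne. The vinyl group on C7 should delocalize the ylide and stabilize the reactant. Localizing density at C7 should then cost more. To the forecaster, the isopropyl group on C1 was a further small cost. The forecaster reasoned that both effects would push the barrier up.

The forecaster expected C4-C1 to be slightly the shorter of the two forming bonds, since C4 should carry the greater negative charge and bond more readily. The forecaster reasoned that C7-C9 would trail a little. The forecaster also reasoned that a strongly exothermic closure should put the transition state early on the path.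

Now the calculation. Conventions for the energies: energies are given in electronic energy with zero-point energy at ωB97M-V/def2-TZVP//B3LYP-D3(BJ)/def2-SVP in the gas phase and a barrier is counted from the complex of the two partners, unless something else is named. The path has a single stage.

What do the frontier orbitals look like? Partner A has the HOMO of partner A at -4.2 eV at B3LYP-D3(BJ)/def2-SVP and the LUMO of partner A at -0.9 eV at B3LYP-D3(BJ)/def2-SVP. Partner B has the HOMO of partner B at -7.3 eV at B3LYP-D3(BJ)/def2-SVP and the LUMO of partner B at 1.0 eV at B3LYP-D3(BJ)/def2-SVP. The gap from the HOMO of partner B to the LUMO of partner A at B3LYP-D3(BJ)/def2-SVP, 6.4 eV, is larger than the gap from the HOMO of partner A to the LUMO of partner B at B3LYP-D3(BJ)/def2-SVP, 5.3 eV.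

How close are the two new bonds? The optimised structure has a C7-C9 distance of 2.51 Å at the transition state. The forecast of 2.38 Å for C7-C9 is 0.13 Å shorter than the calculated value and counts as a hit. The other new bond comes out as a C4-C1 distance of 2.36 Å. The forecast of 2.22 Å for C4-C1 is 0.14 Å shorter than the calculated value and counts as a hit. C4-C1 at the transition state, 2.36 Å, is shorter than C7-C9, 2.51 Å. For comparison, the path ends with a C7-C9 distance of 1.51 Å at the product end of the path and a C4-C1 distance of 1.51 Å.

Next, the electron bookkeeping. The bond orders are of Wiberg's kind, in the IAO basis and the charges are IAO charges, at B3LYP-D3(BJ)/def2-SVP. On the alkyne carbons, the path has -0.24 e on C9 at the reactant end of the path and -0.27 e on C9 at the transition state. The matching pair for the other alkyne carbon is -0.04 e on C1 at the reactant end of the path and -0.07 e on C1 at the transition state.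

How far have the bonds come? The forming pair shows C7-C9 with a bond order of 0.20 and C4-C1 with a bond order of 0.25. The bonds already present in the partners show C7-N8 with a bond order of 1.28, C9-C1 with a bond order of 2.60 and N8-C4 with a bond order of 1.32. C7-C9 has covered 19% of the way to its product bond order, and C4-C1 has covered 24% of the way to its product bond order. At the transition state, C4-C1 and C7-C9 are about equally far along. The two forming bonds have made 22% of their change in bond order on average at the transition state. The blind forecast that the transition state would be early holds: the transition state is early.

Energies go at the end of these notes. The whole step comes with a reaction energy of -72.8 kcal/mol between the minima at the two ends of the path, in electronic energy with zero-point energy at ωB97M-V/def2-TZVP//B3LYP-D3(BJ)/def2-SVP in the gas phase.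

And how high is the pass? The calculation gives a barrier of 7.6 kcal/mol above the complex of the two partners, in electronic energy with zero-point energy at ωB97M-V/def2-TZVP//B3LYP-D3(BJ)/def2-SVP in the gas phase. The blind forecast of 14.0 kcal/mol for the barrier in electronic energy with zero-point energy above the complex of the two partners at ωB97M-V/def2-TZVP//B3LYP-D3(BJ)/def2-SVP in the gas phase lies 6.4 kcal/mol over the calculated value.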